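`C[c:2]1[n:5][n:9][cH:1][n:10][n:6]1.O=C[CH:3]=[CH2:8]`

The methyl group sits on C2 of `C[c:2]1[n:5][n:9][cH:1][n:10][n:6]1`, a six-membered ring of two carbon and four nitrogen atoms, and C1, the other ring carbon, carries a hydrogen atom. Each of these two carbons has two nitrogen neighbours in the ring: N5 and N6 flank C2, and N9 and N10 flank C1. The nitrogens stand in two adjacent pairs, N5 beside N9 and N6 beside N10. In `[CH2:8]=[CH:3]C=O` the alkene runs from C3 to C8: C3 carries a hydrogen atom and the formyl group, and C8 is a methylene end. The step as drawn is `C[c:2]1[n:5][n:9][cH:1][n:10][n:6]1.O=C[CH:3]=[CH2:8]>>C[C@:2]12[N:5]=[N:9][C@H:1]([N:10]=[N:6]1)[C@@H:3](C=O)[CH2:8]2`. The step drawn here, read from left to right, is a Diels-Alder reaction of an azine with an alkene. Two bonds form, each between a ring carbon and an alkene carbon. C2-C8 joins the methyl-bearing ring carbon to the methylene end, and C1-C3 joins the hydrogen-bearing ring carbon to the alkene carbon that holds the formyl group. No bond breaks as drawn; the other changes are changes of bond order. Around the ring, C2-N5, C2-N6, N9-C1 and N10-C1 each drops to a single bond, while N5-N9 and N6-N10 each rises to a double bond. In the alkene, C8-C3 drops to a single bond. The product, `C[C@:2]12[CH2:8][C@H:3](C=O)[C@H:1]([N:9]=[N:5]1)[N:10]=[N:6]2`, is a bicyclic compound with C2 and C1 as its bridgeheads. Three bridges of two atoms each link these bridgeheads: N5 and N9, N6 and N10, and C8 and C3. The methyl group stays on C2, whose other neighbours in the product are N5, N6 and C8. C1 keeps its hydrogen atom and has N9, N10 and C3 as neighbours. The formyl group stays on C3, which stands next to C1 and keeps its hydrogen atom. C8 stands next to C2 and keeps its two hydrogen atoms. The carbon-oxygen double bond of the formyl group is the same on both sides of the drawn reaction. A bond's progress is the share made of its change in Wiberg bond order from end to end of the path; the energies, electronic, in the gas phase, at B3LYP-D3(BJ)/def2-SVP, count from the complex of the two partners. This step's barrier is 16.2 kcal/mol and its reaction energy -12.3 kcal/mol. The saddle point in numbers: C2-C8 2.09 Å (bond order 0.40) and C1-C3 2.15 Å (bond order 0.35). On the mean the two forming bonds have come 41% of their way at the saddle point; the 210 steps of its class computed alike show a median of 42%, eight of ten between 39% and 44%: this step lies inside that span. Halved at the median of their reaction energies, -7.0 kcal/mol, these steps show a median of 41% at the saddle points of the more downhill half and of 43% in the other half: in this class the bonds have come less far at the saddle points of the more downhill steps; this step is of the more downhill half. Its class beside two others computed alike, in the order of their median reaction energies; each gives that median and the median of how far the bonds have come at the saddle points: 405 steps of the kind a 1,3-dipolar cycloaddition of a sulfine (a thiocarbonyl oxide) to an alkyne: -57.5 kcal/mol, 30%; 43 steps of the kind a retro-Diels-Alder loss of an alkene from a bicyclooctadiene to an arene: -10.3 kcal/mol, 50%; this step's own class, 210 steps: -7.0 kcal/mol, 42%. In this step's class the bonds have come within 3 points of the class's median in eight of ten or more of the steps: so much to allow for on a next step of the class; less far the more downhill that next step is. For steps of this kind the more reliable ωB97M-V/def2-TZVP puts the reaction energy about 6 kcal/mol lower than B3LYP-D3(BJ)/def2-SVP does, which would make it about -18 kcal/mol for this step. At ωB97M-V/def2-TZVP the median reaction energy for this step's class would be about -13 kcal/mol in place of -7.0 kcal/mol. At ωB97M-V/def2-TZVP the median reaction energy for the 1,3-dipolar cycloaddition of a sulfine to an alkyne would be about -50 kcal/mol in place of -57.5 kcal/mol. At ωB97M-V/def2-TZVP the median reaction energy for the retro-Diels-Alder loss of an alkene from a bicyclooctadiene to an arene would be about -5 kcal/mol in place of -10.3 kcal/mol.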